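`CC(C)[C:5]1=[CH:2][C:4](=O)[C@H:6]1Cl`

C4-C6 breaks, C4-C2 rises to a double bond, C5-C6 rises to a double bond and C2-C5 drops to a single bond: these four changes make up the drawn reaction `CC(C)[C:5]1=[CH:2][C:4](=O)[C@H:6]1Cl>>CC(C)/[C:5]([CH:2]=[C:4]=O)=[CH:6]/Cl`. The reactant, `CC(C)C1=CC(=O)[C@H]1Cl`, is a ketone whose carbonyl group belongs to a four-membered carbon ring, and that ring also holds one carbon-carbon double bond. Its labelled form is `CC(C)[C:5]1=[CH:2][C:4](=O)[C@H:6]1Cl`. C4 is the carbonyl carbon, and its two ring neighbours are C2, a vinylic carbon with one hydrogen, and C6, a saturated carbon. C6 carries one hydrogen and one chlorine atom and is the one stereocentre of the molecule, with its configuration drawn. C5 carries the isopropyl group and completes the ring between C2 and C6. The chlorine therefore stands on an end of the breaking bond, and the isopropyl group stands on the neighbouring ring atom C5.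

The product, `CC(C)/C(C=C=O)=C/Cl`, with the labels `CC(C)/[C:5]([CH:2]=[C:4]=O)=[CH:6]/Cl`, is an open chain. C4 keeps its oxygen and is now the terminal carbon of the chain, the middle atom of a cumulated unit that runs from C2 through C4 to the oxygen. C2 keeps its hydrogen and links that unit to C5. C5 keeps the isopropyl group, which is untouched by the reaction, and C6 keeps its hydrogen and its chlorine. C6 is no longer a stereocentre: the stereochemical information now lies in the alkene between C5 and C6, drawn with the chlorine trans to the isopropyl group and on the same side as C2.

For this reaction's class there is a card, counted over 35 reactions that we computed ourselves; as drawn, each is an electrocyclic ring opening of a cyclobutenone to a vinylketene, and each has a path that joins its two ends; all of them are computed here along the path that forms the new stereogenic double bond in the (Z) form, start from a cyclobutenone with a group at position 4, and have an alkyl group as their varied group. At ωB97M-V/def2-TZVP//B3LYP-D3(BJ)/def2-SVP in the gas phase, all energies are electronic; a barrier counts from the minimum at the reactant end of the path. From 25.5 kcal/mol to 37.3 kcal/mol run the middle eight tenths of the card's barriers; the median of all is 31.8 kcal/mol. With each member left out in turn, the median of the others misses its barrier by 3.9 kcal/mol on the mean and comes within two kcal/mol for 34% of them. For this reaction the estimate, the median of the other members, is 31.6 kcal/mol. Calculated, the barrier is 35.3 kcal/mol. Against the card's middle eight tenths this barrier lies inside the span. The estimate missed by 3.7 kcal/mol, too low; that is about as large as the card's mean error of 3.9 kcal/mol. At the saddle point, for C4-C6 the card's middle eight tenths run from 2.10 Å to 2.17 Å, the card's estimate is 2.12 Å, the calculated length 2.17 Å. The saddle point is late, judged by how far the bond changes have come.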